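Let us start with what is drawn on the board. One partner is `CC=O`, with labels `C[CH:4]=O`: C4 carries a methyl group, a doubly bonded oxygen and the hydrogen H4. The other partner is `[H]/N=C/OO`, with labels `[H]/N=[CH:5]/[O:6]O`: C5 is doubly bonded to a nitrogen that bears a hydrogen, it carries one hydrogen of its own, and it holds O6, which in turn is bonded to a hydroxyl oxygen. The products are `C[C:4](=O)[O:6]O` and `[CH2:5]=N`. Reading one side against the other, C4-H4 breaks and C5-O6 breaks, while H4-C5 forms and C4-O6 forms. The hydrogen and the hydroperoxy group swap their carbons, and the reacting atoms C4, H4, C5 and O6 close a ring of four atoms at the transition state.

What would one say with only these drawings at hand? The forecaster reasoned that the nitrogen next to C5 could push electron density in as the carbon-oxygen bond stretches. It reasoned that the oxygen side of the exchange should therefore run in front, with O6 turning toward C4. The forecaster thought that H4 would become ready to migrate only once C4 had taken on tetrahedral character. Within the hydrogen transfer it expected the stretching of C4-H4 to come before the making of H4-C5. The forecaster pictured the oxygen shift and the hydrogen shift as different in their electronic demands, so it expected two stages around a single saddle point. It expected that saddle point to be central on the path. For the height, the forecaster argued that a four-centre exchange with a migrating hydride should suffer from poor orbital alignment, and it expected the nitrogen lone pair to ease the cost somewhat.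

Now we walk the path. Two conventions before we go: by bond order is meant the Wiberg bond order in the IAO basis. As for energies, unless something else is named, an energy here is an electronic energy at B3LYP-D3(BJ)/def2-SVP in the gas phase, and a barrier is counted from the complex of the two partners.

We stop in the middle of the stretch and look at all four sides of the ring at once, the hydrogen between its two carbons and the oxygen between the same two carbons: at 50% of the stretch of the path in which the bonds change the electronic energy at B3LYP-D3(BJ)/def2-SVP in the gas phase is 68.0 kcal/mol above the complex of the two partners, with H4-C5 at 1.45 Å (bond order 0.32), C4-O6 at 1.79 Å (0.44), C4-H4 at 1.27 Å (0.55), C5-O6 at 1.79 Å (0.50).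

Where is the top? In the calculation, the transition state lies at 53% of the stretch of the path in which the bonds change. On its position, the blind forecast that the transition state would be central holds: judged by how far the bond changes have come, the transition state is central.

How high is that top? The path's own level yields a barrier in electronic energy above the complex of the two partners at B3LYP-D3(BJ)/def2-SVP in the gas phase that comes to 69.0 kcal/mol. A single-point energy on the same geometry returns a barrier in electronic energy above the complex of the two partners at ωB97M-V/def2-TZVP//B3LYP-D3(BJ)/def2-SVP in the gas phase that comes to 74.2 kcal/mol. Regarding the height, the blind forecast of 38.0 kcal/mol for the barrier in electronic energy above the complex of the two partners at B3LYP-D3(BJ)/def2-SVP in the gas phase lies 31.0 kcal/mol under the calculated value.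

Next we ask how the four bond changes are spread over the path. The blind forecast that the path would run in two stages does not hold: along the path the bonds change in one stage. For the two bonds to the hydrogen, the forecast that C4-H4 would change before H4-C5 along the path stays open: the calculation does not settle it.

Finally we go to the product end and look at the same four distances, now with the former H4 on C5 and O6 on C4: at 98% of the stretch of the path in which the bonds change the electronic energy at B3LYP-D3(BJ)/def2-SVP in the gas phase is 15.5 kcal/mol above the complex of the two partners, with H4-C5 at 1.11 Å (bond order 0.91), C4-O6 at 1.44 Å (0.96), C4-H4 at 2.03 Å (0.02), C5-O6 at 2.17 Å (0.07).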